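`C=C/[CH:7]=[CH:8]\[CH:4]=[CH:6]/[CH2:3]C(F)F`

A student asks: when the group on one carbon of this chain is changed twelve ways, what changes from member to member along with the barrier of the hydrogen shift?

Start with the bonds that have to be made and broken. H3-C7 forms and H3-C3 breaks: one hydrogen leaves C3 and arrives at C7. These two are the only bonds drawn as made or broken outright. The rest of the change lies along the carbons between them. C3-C6 rises to a double bond, and C4-C8 rises to a double bond. C6-C4 drops to a single bond, and C8-C7 drops to a single bond.

You can follow all of this in the labelled reaction of one member: `C=C/[CH:7]=[CH:8]\[CH:4]=[CH:6]/[CH2:3]C(F)F>>C=C[CH2:7]/[CH:8]=[CH:4]\[CH:6]=[CH:3]\C(F)F`. Walk along it slowly. In the reactant, C7 and C8 share a double bond, C4 and C6 share another, and C3 is a saturated carbon holding H3, a second hydrogen and the group. In the product, C7 is the saturated carbon, and C8 with C4 and C6 with C3 now share the double bonds. The hydrogen has travelled from one end of a run of five carbons, C3, C6, C4, C8 and C7, to the other end, and the two double bonds have each moved one place toward C3. Beyond C7 stands a vinyl end, and it is drawn the same on both sides.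

All twelve members share every one of these changes. What differs is the group on C3, and nothing else. Keep your finger on that carbon while you read: the varied place sits directly on the atom that gives up H3, at the opposite end of the run from C7. The group stays on C3 throughout. In the reactant it stands on a saturated carbon, and in the product it stands on a doubly bonded one.

Now sort the groups by the atom that ties them to C3. Three are tied through a saturated carbon: difluoromethyl and trifluoromethyl, with two and three fluorines on that carbon, and hydroxymethyl, with an oxygen and its hydrogen there. Ethoxycarbonyl is tied through the carbon of a carbonyl, as in `C=C/C=C\C=C/CC(=O)OCC`. Two are tied through oxygen, trifluoromethoxy and tert-butoxy, as in `C=C/C=C\C=C/COC(F)(F)F` and `C=C/C=C\C=C/COC(C)(C)C`, and that oxygen leads on to a carbon bearing three fluorines or three methyl groups. The remaining six are tied through a ring atom.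

Those rings deserve a second look. The 4-chlorophenyl, 3-nitrophenyl, 4-nitrophenyl and 2-pyridyl groups are six-membered rings, and the 2-furyl and oxazol-2-yl groups are five-membered rings. In 4-chlorophenyl and 4-nitrophenyl the substituent on the ring stands opposite the point of attachment, and in 3-nitrophenyl the nitro group stands one position round from there. In 2-pyridyl a nitrogen sits beside the point of attachment, in 2-furyl an oxygen does, and in oxazol-2-yl the attached ring carbon has a nitrogen on one side and an oxygen on the other.

With the groups sorted, look at the moment of transfer, and for that you need one convention. Bond orders are Wiberg bond orders in the IAO basis and charges are IAO charges, at B3LYP-D3(BJ)/def2-SVP. How far has the hydrogen got at the transition state? The transition state is central in all twelve members. Which of H3-C3 and H3-C7 has come further? Take the three members with fluorine in the group. H3-C3 and H3-C7 are about equally far along at the transition state of the difluoromethyl member. With three fluorines on the carbon attached to C3, the answer runs the same way: at the transition state of the trifluoromethyl member, H3-C3 and H3-C7 are about equally far along. With an oxygen set between C3 and the fluorinated carbon, H3-C3 and H3-C7 are about equally far along at the transition state of the trifluoromethoxy member. For the two groups tied through oxygen, on average the two forming and breaking bonds stand at 49% of their change in bond order at the transition state of the trifluoromethoxy member, and on average the two forming and breaking bonds stand at 46% of their change in bond order at the transition state of the tert-butoxy member.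

Now to energies. Which quantity goes along with the barrier from member to member? Take one quantity at a time, and begin with the reaction energy, the comparison of each reactant with its own product. One more convention comes in here: the level is ωB97M-V/def2-TZVP//B3LYP-D3(BJ)/def2-SVP in the gas phase and the energies are given in electronic energy, unless something else is named; a barrier is counted from the reactant at its lowest located minimum.

Go through the groups one by one, and picture each moving from its saturated carbon to its doubly bonded one. The calculation gives the group with two fluorines a reaction energy for the difluoromethyl member of 4.6 kcal/mol in electronic energy between the separate, relaxed molecules of the two sides at ωB97M-V/def2-TZVP//B3LYP-D3(BJ)/def2-SVP in the gas phase. The ring with a chlorine comes next, with a reaction energy for the 4-chlorophenyl member of 0.6 kcal/mol in electronic energy between the separate, relaxed molecules of the two sides at ωB97M-V/def2-TZVP//B3LYP-D3(BJ)/def2-SVP in the gas phase. The six-membered ring with a nitrogen beside the attachment point brings a reaction energy for the 2-pyridyl member of -0.6 kcal/mol in electronic energy between the separate, relaxed molecules of the two sides at ωB97M-V/def2-TZVP//B3LYP-D3(BJ)/def2-SVP in the gas phase. The five-membered ring with oxygen has a reaction energy for the 2-furyl member of -0.9 kcal/mol in electronic energy between the separate, relaxed molecules of the two sides at ωB97M-V/def2-TZVP//B3LYP-D3(BJ)/def2-SVP in the gas phase. The five-membered ring with nitrogen as well as oxygen shows a reaction energy for the oxazol-2-yl member of -0.3 kcal/mol in electronic energy between the separate, relaxed molecules of the two sides at ωB97M-V/def2-TZVP//B3LYP-D3(BJ)/def2-SVP in the gas phase. Turning to the group tied through its carbonyl carbon, there is a reaction energy for the ethoxycarbonyl member of 0.6 kcal/mol in electronic energy between the separate, relaxed molecules of the two sides at ωB97M-V/def2-TZVP//B3LYP-D3(BJ)/def2-SVP in the gas phase. The saturated carbon bearing an oxygen stands at a reaction energy for the hydroxymethyl member of 4.4 kcal/mol in electronic energy between the separate, relaxed molecules of the two sides at ωB97M-V/def2-TZVP//B3LYP-D3(BJ)/def2-SVP in the gas phase. Back among the rings, the nitro group two positions round from the attachment point has a reaction energy for the 3-nitrophenyl member of 0.7 kcal/mol in electronic energy between the separate, relaxed molecules of the two sides at ωB97M-V/def2-TZVP//B3LYP-D3(BJ)/def2-SVP in the gas phase. With the nitro group opposite the attachment point, the computed value is a reaction energy for the 4-nitrophenyl member of 0.7 kcal/mol in electronic energy between the separate, relaxed molecules of the two sides at ωB97M-V/def2-TZVP//B3LYP-D3(BJ)/def2-SVP in the gas phase. Through an oxygen link, the fluorinated group comes with a reaction energy for the trifluoromethoxy member of 3.1 kcal/mol in electronic energy between the separate, relaxed molecules of the two sides at ωB97M-V/def2-TZVP//B3LYP-D3(BJ)/def2-SVP in the gas phase. The oxygen link with three methyl groups beyond it comes with a reaction energy for the tert-butoxy member of -2.4 kcal/mol in electronic energy between the separate, relaxed molecules of the two sides at ωB97M-V/def2-TZVP//B3LYP-D3(BJ)/def2-SVP in the gas phase. That leaves the group with three fluorines on one carbon, and a reaction energy for the trifluoromethyl member of 5.5 kcal/mol in electronic energy between the separate, relaxed molecules of the two sides at ωB97M-V/def2-TZVP//B3LYP-D3(BJ)/def2-SVP in the gas phase.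

With these twelve values in hand, bring in the barrier. Across the series the barrier in electronic energy above the reactant at its lowest located minimum at ωB97M-V/def2-TZVP//B3LYP-D3(BJ)/def2-SVP in the gas phase goes up as the reaction energy in electronic energy between the separate, relaxed molecules of the two sides at ωB97M-V/def2-TZVP//B3LYP-D3(BJ)/def2-SVP in the gas phase goes up. A line through the 12 members gives the barrier in electronic energy above the reactant at its lowest located minimum at ωB97M-V/def2-TZVP//B3LYP-D3(BJ)/def2-SVP in the gas phase a slope of 0.8 kcal/mol per kcal/mol against the reaction energy in electronic energy between the separate, relaxed molecules of the two sides at ωB97M-V/def2-TZVP//B3LYP-D3(BJ)/def2-SVP in the gas phase, with r squared 0.74 and a scatter of 1.2 kcal/mol.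

A line like that can be put to a test. Set one member aside, draw the line through the others, and ask where it places the member set aside. Here that member is trifluoromethyl, whose reactant is `C=C/C=C\C=C/CC(F)(F)F` and whose product is `C=CC/C=C\C=C\C(F)(F)F`. A line against the reaction energy in electronic energy between the separate, relaxed molecules of the two sides at ωB97M-V/def2-TZVP//B3LYP-D3(BJ)/def2-SVP in the gas phase that was fitted without the trifluoromethyl member puts the barrier in electronic energy above the reactant at its lowest located minimum at ωB97M-V/def2-TZVP//B3LYP-D3(BJ)/def2-SVP in the gas phase of that member at 43.6 kcal/mol, which came out 0.9 kcal/mol too high.

Now the barriers themselves, all twelve at once, with the groups you sorted earlier in mind. In rising order of the barrier in electronic energy above the reactant at its lowest located minimum at ωB97M-V/def2-TZVP//B3LYP-D3(BJ)/def2-SVP in the gas phase: the tert-butoxy member, 36.0 kcal/mol; the oxazol-2-yl member, 38.7 kcal/mol, and the trifluoromethoxy member, 38.8 kcal/mol, and the 4-nitrophenyl member, 38.9 kcal/mol, and the 4-chlorophenyl member, 39.0 kcal/mol, and the 2-furyl member, 39.1 kcal/mol, and the 3-nitrophenyl member, 39.1 kcal/mol, and the 2-pyridyl member, 39.2 kcal/mol, and the ethoxycarbonyl member, 39.2 kcal/mol, about the same; the trifluoromethyl member, 42.6 kcal/mol, and the difluoromethyl member, 42.7 kcal/mol, about the same; the hydroxymethyl member, 44.8 kcal/mol. The spread across the twelve comes to a range of 8.8 kcal/mol between the lowest and the highest value of the barrier in electronic energy above the reactant at its lowest located minimum at ωB97M-V/def2-TZVP//B3LYP-D3(BJ)/def2-SVP in the gas phase in the series.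

Does the reaction energy go along with the barrier here, pair by pair?

Among the twelve members, in thirty-five of the thirty-six pairs that differ in both, the lower barrier in electronic energy above the reactant at its lowest located minimum at ωB97M-V/def2-TZVP//B3LYP-D3(BJ)/def2-SVP in the gas phase goes with the lower reaction energy between the separate, relaxed molecules of the two sides, in the other one with the higher; in one further pair the barrier differs though the reaction energy does not.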